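`Oc1ccc(/[C:4]([CH:5]=[CH2:9])=[CH:1]/[CH:8]=[CH:2]\[CH3:6])cc1`

Straight off the drawing: a para-hydroxyphenyl group and a vinyl group (C5, C9) both sit on C4, and a methyl group (C6) sits on C2 at the other end of the chain. Reactant and product as drawn: `Oc1ccc(/[C:4]([CH:5]=[CH2:9])=[CH:1]/[CH:8]=[CH:2]\[CH3:6])cc1>>Oc1ccc([C:4](=[CH:5]/[CH3:9])/[CH:1]=[CH:8]\[CH:2]=[CH2:6])cc1`. As drawn, from left to right, this step is a [1,7]-sigmatropic hydrogen shift.

The reactant is a triene carrying a phenol ring. Reading along the chain from the methyl end gives C6, C2, C8, C1, C4, C5, C9: seven carbons, with double bonds between C2 and C8, between C1 and C4, and between C5 and C9. C6 carries three hydrogens, one of them H6. C9 is the other end, a terminal methylene with two hydrogens. C2, C8, C1 and C5 each carry one hydrogen, and C4 carries none. The hydroxyl group stands para to the ring carbon bonded to C4, and no ring bond changes between the two drawings.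

One hydrogen changes place: H6-C6 breaks and H6-C9 forms. Each of the six carbon-carbon bonds of the chain changes its order. C6-C2 rises to a double bond, C2-C8 drops to a single bond, C8-C1 rises to a double bond, C1-C4 drops to a single bond, C4-C5 rises to a double bond, and C5-C9 drops to a single bond. The product carries a methyl group at C9 and a methylene end at C6, and the aryl-bearing C4 now has its double bond to C5.

On geometries from B3LYP-D3(BJ)/def2-SVP throughout: electronic energies in the gas phase, with barriers from the reactant at its lowest located minimum. This step's barrier is 21.8 kcal/mol at B3LYP-D3(BJ)/def2-SVP and 23.8 kcal/mol at B3LYP-D3(BJ)/def2-TZVP: it moves by +2.0 kcal/mol. Eight of ten of the 151 steps of its class computed alike show a move between +1.8 kcal/mol and +2.7 kcal/mol, with a median of +2.1 kcal/mol: this step lies inside that span. For a next step of this class computed alike: add the class's median to the barrier at B3LYP-D3(BJ)/def2-SVP and allow for 0.6 kcal/mol: so near the sum came to the barrier at B3LYP-D3(BJ)/def2-TZVP in eight of ten or more of these steps. On this step itself 21.8 kcal/mol with the median added gives 23.9 kcal/mol, 0.1 kcal/mol from the 23.8 kcal/mol at B3LYP-D3(BJ)/def2-TZVP: within that allowance.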